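Which bonds change in `NC(=O)[c:1]1[c:8]([O:10][CH2:11][CH:3]=[CH2:2])cc[cH:4][cH:9]1>>NC(=O)[C@:1]1([CH2:2][CH:3]=[CH2:11])[C:8](=[O:10])C=C[CH:4]=[CH:9]1`, and how high is the barrier of this step? As drawn, from left to right, this step is a Claisen-type [3,3]-sigmatropic rearrangement of an allyl vinyl or allyl aryl ether, sulfide or amine. The bond to be made is C1-C2, and the bond to be broken is O10-C11. The reactant `[CH2:2]=[CH:3][CH2:11][O:10][c:8]1cc[cH:4][cH:9][c:1]1C(N)=O` is a benzene ring with two substituents on neighbouring carbons. C1 carries a carboxamide group, joined to the ring through its carbonyl carbon. C8 carries the ether oxygen O10. From O10 runs an allyl chain: the methylene carbon C11, the alkene carbon C3 and the terminal alkene carbon C2, with the double bond between C3 and C2. C1, the ring carbon ortho to the oxygen, has no hydrogen, and the incoming C2 meets a carbon that holds the carboxamide group. C9 is the ring carbon on the other side of C1, and C4 is bonded to C9; each of these two bears one hydrogen. As drawn, six atoms make up an open chain between the two ends of the new bond: C1, C8, O10, C11, C3 and C2. C8-O10 rises to a double bond and C11-C3 rises to a double bond. C3-C2 drops to a single bond and C1-C8 drops to a single bond. In the ring, C9-C1 drops to a single bond and C4-C9 rises to a double bond. At the saddle point, six of the eight labelled atoms form a ring with the shape of a chair, and C9 and C4 lie outside it. The product `[CH2:11]=[CH:3][CH2:2][C@:1]1(C(N)=O)[CH:9]=[CH:4]C=C[C:8]1=[O:10]` is a cyclohexadienone: C8 is now a ketone carbon, and C1 is a quaternary carbon bearing the carboxamide group and an allyl chain attached through C2. Both barriers are electronic energies in the gas phase, counted from the reactant at its lowest located minimum, on geometries from B3LYP-D3(BJ)/def2-SVP. +7.0 kcal/mol: by so much this step's barrier moves from B3LYP-D3(BJ)/def2-SVP, 27.9 kcal/mol, to ωB97M-V/def2-TZVP, 34.9 kcal/mol. Among the 2,091 steps of its class computed alike the median move is +6.1 kcal/mol; between +4.8 kcal/mol and +7.6 kcal/mol lie eight of ten: this step lies inside that span. Add the class's median to a barrier at B3LYP-D3(BJ)/def2-SVP: in eight of ten or more of these steps the sum lay within 1.5 kcal/mol of the barrier at ωB97M-V/def2-TZVP; on a next step of the class allow for as much. Held against this step: the sum, 34.0 kcal/mol, lies 0.9 kcal/mol from the barrier at ωB97M-V/def2-TZVP, 34.9 kcal/mol: inside the allowance.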